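`C1O[C@H]1CN1CC[CH:4]([CH:7]2[CH2:1][CH2:2][N:3]([CH2:6][C@H]3CO3)[CH2:5][CH2:8]2)CC1` At one end of the structure, an epoxide ring carries a methylene that is bonded to the nitrogen of a piperidine ring. Across that ring, C4 is bonded to C7 of a second piperidine ring, whose nitrogen, N3, carries C6, a methylene bearing the other epoxide. The moving part is this second ring, C2-C1-C7-C8-C5-N3. What happens here is a piperidine ring passing out of its chair. In the chair, C4 on C7 is equatorial and C6 on N3 is axial. The neural network potential OrbMol v2 supplied both geometries and energies.

The forecaster began from the cost of the chair to twist-boat change in a cyclohexane-like ring, and judged it slightly softened by the short bonds at nitrogen and the missing hydrogen across the ring. The starting chair was then seen as not the best one, for C6 sat axial on N3 and suffered gauche contacts with axial ring hydrogens, which raised the reference. Much of that strain was thought to be released on twisting, as the nitrogen substituent moved to a more open position and the soft nitrogen pyramid flattened. Barrier and end energy, counted from this strained start, were therefore placed below the parent values. The piperidinyl group C4 on C7 was taken to stay roughly pseudo-equatorial, adding only some torsional strain during passage as the neighbouring ring swung. The epoxide was allowed to adjust its rotamer, with little change from any weak contact of its oxygen with ring hydrogens.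

From the chair the ring goes over to a twist-boat. At the transition state the ring's puckering amplitude comes to 0.55 Å; it is 0.56 Å in the chair and 0.77 Å in the twist-boat. The total of the bond angles around N3 goes from about 335° in the chair to 340° at the saddle point and to about 335° in the twist-boat. The scale is gas-phase electronic energy, from the starting form. The passage through the transition state costs an 11.5 kcal/mol barrier. The path was followed from one starting conformer. The step ends 5.7 kcal/mol above its start. The profile also holds a return barrier of 5.8 kcal/mol. The potential imitates ωB97M-V/def2-TZVPD. Whether this chair is the lower of the two was not computed. The other chair lies beyond this step and was not computed. The guess of 9.3 kcal/mol for the barrier turned out 2.2 kcal/mol too low. The guess for the end minus the start, 3.6 kcal/mol, was 2.1 kcal/mol too low.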